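Note to self on the fragmentation of `CC(C)C(=O)[C@H](C)C=O`, worked as a blind guess and then checked. The forecaster's first thought was that the formyl carbon would be handed between two carbons inside a small cycle of reacting atoms. The forecaster reasoned that no hydrogen is moved and that no lone pair takes a direct part. An exchange of sigma bonds among carbons of that kind was expected to be electronically disfavoured, so the forecaster expected a very costly saddle point. The forecaster thought the formyl group should migrate fairly readily because its pi system could take up and give back density while it bridges. It reasoned that the isopropyl carbon could carry some radical or ionic character. Both effects were expected to soften the barrier only slightly, so the guessed barrier should sit not much under the cost of simply tearing a carbon-carbon bond apart.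

On geometry, the forecaster pictured the migrating carbon sitting between its old and its new partner, with both contacts expected to be strongly stretched. The old contact was expected to be largely broken, and the new one should still be long. The forecaster argued that with the breaking bonds so advanced and the ketene fragment almost made, the transition state should be late.

Now what the drawn structures say, for my own bookkeeping. The labelled reaction is `C[CH:3](C)[C:9](=O)[C@H:1](C)[CH:6]=O>>C[CH:1]=[C:9]=O.C[CH:3](C)[CH:6]=O`. In the reactant, C9 is the ketone carbon; it is bonded to the isopropyl carbon C3 on one side and to C1 on the other. C1 carries a methyl group and the formyl carbon C6. In the products, `C[CH:1]=[C:9]=O` keeps C1 and C9, and `C[CH:3](C)[CH:6]=O` holds C3 and C6. So C3-C6 forms, C1-C6 breaks and C3-C9 breaks. C1-C9, drawn single in the reactant, rises to a double bond in the ketene. At the saddle point the reacting atoms C1, C6, C3 and C9 make a ring of four atoms.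

The RGD1 data set reports no path followed from this saddle point at a DFT level; it assigned the saddle point to this reaction with a trained classifier. The saddle point and the energies are the set's: electronic energies at B3LYP-D3/TZVP in the gas phase, each side as the set optimised it, each molecule on its own. Ours, at B3LYP-D3(BJ)/def2-SVP on the set's geometries, are the bond orders (Wiberg, IAO basis) and the IAO charges.

Geometry comes before energy in these notes. For the new bond, the optimised saddle point has C3-C6 measuring 1.98 Å at the transition state. On that distance: the forecast of 2.10 Å for C3-C6 was 0.12 Å too long, which counts as a hit. The bond that ties the formyl carbon to its old partner comes next, and the structure shows C1-C6 measuring 1.66 Å. The forecast of 2.15 Å for C1-C6 was 0.49 Å too long. The third contact of the ring is C3-C9 measuring 2.41 Å, and worth writing down beside the previous one: C3-C9 at the transition state, 2.41 Å, is longer than C1-C6, 1.66 Å.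

The bond orders describe the same single picture. The calculation finds a C3-C6 bond order of 0.51 at the transition state, a C1-C6 bond order of 0.72 and a C3-C9 bond order of 0.20. The ketene bond in the making shows a C1-C9 bond order of 1.16. Expressed as shares of each bond's change: C3-C6 stands at 52% of its change in bond order, and C1-C6 stands at 27% of its change in bond order. For the ketone side, C3-C9 stands at 79% of its change in bond order. Two facts to remember about the formyl carbon's old bond: at the transition state, C1-C6 is less advanced than C3-C6, and at the transition state, C1-C6 is less advanced than C3-C9. The spread among the bonds is summarised by a synchronicity of 0.75 at the transition state. On average the three forming and breaking bonds stand at 53% of their change in bond order at the transition state. As to where the saddle point sits between the two sides, the blind forecast that the transition state would be late does not hold: the saddle point is central.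

Energies to finish. Between reactant and products the data set has a 24.4 kcal/mol reaction energy. For the way back there is a reverse barrier of 58.4 kcal/mol above the separate products. In the forward direction the computed result is an 82.8 kcal/mol barrier above the reactant. Regarding this height, the blind forecast of 93.0 kcal/mol for the barrier was 10.2 kcal/mol too high.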